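The cyano member: `C/[N+:7]([O-:6])=[CH:8]/C#N.C1[CH:9]=[CH:5]1>>C[N:7]1[O:6][C@H:5]2C[C@H:9]2[C@@H:8]1C#N`

The vinyl member: `C=C/[CH:8]=[N+:7](/C)[O-:6].C1[CH:9]=[CH:5]1>>C=C[C@@H:8]1[N:7](C)[O:6][C@H:5]2C[C@@H:9]12`

Read from left to right, both reactions drawn here are of one class: each is a 1,3-dipolar cycloaddition of a nitrone to an alkene.

The single change: C8 carries a cyano group in the cyano member and a vinyl group in the vinyl member. Each nitrone has a methyl group on N7, formal charges of plus on N7 and minus on O6, a double bond between N7 and C8, and one hydrogen on C8. The alkene in both is cyclopropene: a three-membered ring with the double bond C9-C5 and one methylene carbon. Two bonds form, C8-C9 and O6-C5, and no bond breaks outright. C8-N7 and C9-C5 each drop to a single bond. C8 gains a bond, and the changed group sits directly on that atom. Each product is bicyclic: a five-membered ring of N7, O6, C5, C9 and C8, fused at C9-C5 to the three-membered ring, with the methyl group still on N7 and the cyano or vinyl group still on C8.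

Which barrier is the lower is said only for gaps over 1.0 kcal/mol; the barriers are given at B3LYP-D3(BJ)/def2-SVP, in the gas phase, all of them; the geometries come from B3LYP-D3(BJ)/def2-SVP for both kinds of energy, the harmonic frequencies from the same level; the zero of both barriers is the separated molecules; a free energy here means 298.15 K and an ideal gas at 1 atm for every molecule; two freely moving molecules have become one body at the saddle point, which trades translation and rotation for vibration, and the free energy counts this trade where the electronic energy does not.

In electronic energy, the cyano member has a barrier of 3.6 kcal/mol and the vinyl member one of 5.5 kcal/mol; the gap is 1.9 kcal/mol, and the lower barrier is the cyano member's.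

The cyano member comes to a barrier of 17.1 kcal/mol in free energy, the vinyl member to one of 18.9 kcal/mol: the two lie 1.8 kcal/mol apart, and the cyano member has the lower barrier.

The barriers move by +13.5 kcal/mol for the cyano member and by +13.4 kcal/mol for the vinyl member between electronic energy and free energy; the gap, the vinyl member's barrier less the cyano member's, goes from +1.9 kcal/mol to +1.8 kcal/mol: a move of 0.1 kcal/mol.

Among 211 counted pairs that 286 reactions of the class form, the sizes of the moves have these medians: 14.6 kcal/mol for a barrier, 0.5 kcal/mol for a gap; for eight of ten gaps the move is 0.8 kcal/mol or less; among the 136 pairs with a called gap in electronic energy the order is the same in free energy for 116, the other way round for none and too close to call for 20; the count takes in this pair too.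

Turning to a further pair of the class, the gap in electronic energy stands for the gap in free energy, give or take 0.8 kcal/mol in eight cases of ten; against a gap's 0.5 kcal/mol, a barrier's own median move is 14.6 kcal/mol: twice as much or more; these numbers are on the change of the kind of energy alone, not on how true the harmonic treatment is.

With 0.1 kcal/mol, the move of this pair's gap lies within the allowance of 0.8 kcal/mol; the order of the two holds, with the cyano member the lower in electronic energy as in free energy.

How often such an estimate holds was counted on some computed cases of the class; for further cases it may hold less often.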